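`CS[c:9]1o[cH:6][cH:8][cH:2]1.Fc1cccc([CH:7]=[O:3])c1`

When the group on C9 of the furan `CSc1ccco1` is exchanged, how far does the barrier of its addition to the aldehyde `O=Cc1cccc(F)c1` move? The methylthio member, drawn with its labels, is `CS[c:9]1o[cH:6][cH:8][cH:2]1.Fc1cccc([CH:7]=[O:3])c1>>CS[C@:9]12O[C@H:6]([CH:8]=[CH:2]1)[O:3][C@H:7]2c1cccc(F)c1`. Two bonds form in this step: C9-C7 forms between the furan carbon that bears the group and the aldehyde carbon, and C6-O3 forms between the furan carbon on the other side of the ring oxygen and the aldehyde oxygen. The drawn product is a bridged bicycle: C9 and C6 are its bridgeheads, linked by the ring oxygen, by C2 and C8, and by C7 and O3. In the same step, C2-C8 rises to a double bond, C9-C2 and C8-C6 each drop to a single bond, and C7-O3 drops to a single bond. The reacting atoms C9, C2, C8, C6, O3 and C7 form a ring of six atoms at the transition state, and each of the five members has this ring.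

The aldehyde stays unchanged throughout; the furan varies. The bromo member starts from `Br[c:9]1[cH:2][cH:8][cH:6]o1`, the chloro member from `Cl[c:9]1[cH:2][cH:8][cH:6]o1`, the methoxy member from `CO[c:9]1[cH:2][cH:8][cH:6]o1` and the ethyl member from `CC[c:9]1[cH:2][cH:8][cH:6]o1`. In every case the group stands directly on C9, the atom that takes up the new carbon-carbon bond and also holds the ring oxygen. C6 bears hydrogen in all five furans. Sorted by the atom bound to C9, the members make three sets: bromo and chloro put a halogen there, methylthio and methoxy put sulfur and oxygen with a methyl group beyond them, and ethyl puts a carbon there.

How high is the barrier in each set? Unless something else is named, barriers are counted from the separated molecules and given in electronic energy, in the gas phase, at ωB97M-V/def2-TZVP//B3LYP-D3(BJ)/def2-SVP. Each member's transition state is the exo one; the endo paths are not compared here. In the calculation, the barrier in electronic energy above the separated molecules at ωB97M-V/def2-TZVP//B3LYP-D3(BJ)/def2-SVP in the gas phase for the methylthio member, 25.2 kcal/mol, and that for the bromo member, 24.6 kcal/mol, are about the same. For the remaining halogen and the methoxy group, the calculation finds that the barrier in electronic energy above the separated molecules at ωB97M-V/def2-TZVP//B3LYP-D3(BJ)/def2-SVP in the gas phase for the chloro member, 24.9 kcal/mol, and that for the methoxy member, 25.0 kcal/mol, are about the same. The furan with a carbon on C9 comes out with a 24.1 kcal/mol barrier in electronic energy above the separated molecules at ωB97M-V/def2-TZVP//B3LYP-D3(BJ)/def2-SVP in the gas phase for the ethyl member. The five furans span a range of 1.1 kcal/mol between the lowest and the highest value of the barrier in electronic energy above the separated molecules at ωB97M-V/def2-TZVP//B3LYP-D3(BJ)/def2-SVP in the gas phase in the series.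

Does the reaction energy change from member to member along with the barrier? With sulfur on C9 the calculation reaches a reaction energy of 3.0 kcal/mol in electronic energy between the separate, relaxed molecules of the two sides at ωB97M-V/def2-TZVP//B3LYP-D3(BJ)/def2-SVP in the gas phase for the methylthio member. Bromine on C9 leads to a reaction energy of 1.7 kcal/mol in electronic energy between the separate, relaxed molecules of the two sides at ωB97M-V/def2-TZVP//B3LYP-D3(BJ)/def2-SVP in the gas phase for the bromo member. Chlorine on C9 leads to a reaction energy of 1.6 kcal/mol in electronic energy between the separate, relaxed molecules of the two sides at ωB97M-V/def2-TZVP//B3LYP-D3(BJ)/def2-SVP in the gas phase for the chloro member. The methoxy group brings a reaction energy of 0.9 kcal/mol in electronic energy between the separate, relaxed molecules of the two sides at ωB97M-V/def2-TZVP//B3LYP-D3(BJ)/def2-SVP in the gas phase for the methoxy member. The ethyl group brings a reaction energy of 2.4 kcal/mol in electronic energy between the separate, relaxed molecules of the two sides at ωB97M-V/def2-TZVP//B3LYP-D3(BJ)/def2-SVP in the gas phase for the ethyl member.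

What do the two new bonds measure at the transition state? The optimised structures carry 2.04 Å for C9-C7 and 1.80 Å for C6-O3 at the transition state of the methylthio member, 2.00 Å for C9-C7 and 1.85 Å for C6-O3 at the transition state of the bromo member and 1.99 Å for C9-C7 and 1.86 Å for C6-O3 at the transition state of the chloro member. The remaining two structures carry 2.01 Å for C9-C7 and 1.84 Å for C6-O3 at the transition state of the methoxy member and 1.96 Å for C9-C7 and 1.88 Å for C6-O3 at the transition state of the ethyl member.

By bond order is meant the Wiberg bond order in the IAO basis, at B3LYP-D3(BJ)/def2-SVP. Which of the two new bonds has come further where sulfur or oxygen stands on C9? C9-C7 stands at 54% of its change in bond order at the transition state of the methylthio member, and C6-O3 stands at 55% of its change in bond order. On this comparison, at the transition state of the methylthio member, C6-O3 and C9-C7 are about equally far along. For the methoxy group, C9-C7 stands at 55% of its change in bond order at the transition state of the methoxy member, and C6-O3 stands at 53% of its change in bond order. On the same comparison, at the transition state of the methoxy member, C9-C7 and C6-O3 are about equally far along. Over the series, the transition state is central in all five members.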